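Bonds to make and break, read off `Clc1ccc([C@H:9]2[CH:3]=[CH:7][O:4]2)cc1>>Clc1ccc(/[CH:9]=[CH:3]\[CH:7]=[O:4])cc1`: O4-C9 breaks, O4-C7 rises to a double bond, C3-C9 rises to a double bond, and C7-C3 drops to a single bond. The step drawn here, read from left to right, is a four-electron ring opening of a 2H-oxete.

Left side: the reactant is a four-membered ring made of C9, C3, C7 and O4. Going round it, C9 is a saturated carbon with single bonds to O4 and C3. C3 and C7 share the one double bond of the ring, and O4 closes the ring with single bonds to C7 and C9. The substituent to keep in mind sits on C9: a para-chlorophenyl group, next to one hydrogen. That makes C9 a stereocentre, drawn with a single defined configuration. C3 and C7 carry one hydrogen each and nothing else.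

All four ring bonds change, but O4-C9 is the one lost outright. No pair of atoms that is unbonded on the left ends up bonded on the right. The hydrogens stay put, with one each on C9, C3 and C7 on both sides, and the chlorophenyl group stays on C9 and is drawn the same in both structures.

New on the right: an open chain, with an aldehyde at C7 that has O4 as its carbonyl oxygen, and an alkene between C3 and C9, which leaves C9 with no stereocentre to speak of. As drawn, the chlorophenyl group and C7 stand cis across that alkene.

Counted from the reactant at its lowest located minimum: electronic energies, gas phase, geometries from B3LYP-D3(BJ)/def2-SVP throughout. This step's barrier is 23.6 kcal/mol at B3LYP-D3(BJ)/def2-SVP and 29.3 kcal/mol at ωB97M-V/def2-TZVP: it moves by +5.7 kcal/mol. Eight of ten of the 206 steps of its class computed alike show a move between +2.5 kcal/mol and +4.7 kcal/mol, with a median of +3.3 kcal/mol: this step lies over the upper end of that span. A next step of this class computed alike: its barrier at B3LYP-D3(BJ)/def2-SVP plus the class's median, give or take 1.4 kcal/mol, is what to expect at ωB97M-V/def2-TZVP: it held in eight of ten or more of these steps. Held against this step: the sum, 26.9 kcal/mol, lies 2.4 kcal/mol from the barrier at ωB97M-V/def2-TZVP, 29.3 kcal/mol: outside the allowance.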